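`C1CC1[C:8]#[N+:3][O-:6].N#C/[CH:2]=[CH:5]/Cl`

Ring of five atoms in which the bonds change: C8, N3 and O6 from one molecule, C2 and C5 from the other. The whole reaction with its labels, for redrawing later: `C1CC1[C:8]#[N+:3][O-:6].N#C/[CH:2]=[CH:5]/Cl>>N#C[C@H:2]1[C:8](C2CC2)=[N:3][O:6][C@@H:5]1Cl`.

First molecule: cyclopropyl nitrile oxide, `[O-:6][N+:3]#[C:8]C1CC1`. Its reacting chain runs C8, N3, O6. C8 is triple-bonded to N3, N3 carries the formal plus charge, and O6, singly bonded to N3, carries the formal minus charge. C8 has one substituent, the cyclopropyl group, and that sits directly on the reacting carbon. The cyclopropyl group is a three-membered carbon ring, and none of its bonds change here.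

Second molecule: `N#C/[CH:2]=[CH:5]/Cl`, an alkene drawn (E), with one hydrogen on each alkene carbon. C2 carries the cyano group and C5 carries the chlorine. Counted from the cyano group, C2 is the alpha carbon and C5 the beta carbon.

What happens at these atoms: C8 bonds to C2 and O6 bonds to C5, so the new bonds C8-C2 and O6-C5 form in the same step, while C8-N3 drops to a double bond and C2-C5 drops to a single bond. The two formal charges are gone in the product, and no atom leaves either molecule.

Product: `N#C[C@H:2]1[C:8](C2CC2)=[N:3][O:6][C@@H:5]1Cl`, one five-membered ring with a single ring oxygen and a single ring nitrogen, the two directly bonded. Going round the ring: C2, C8, N3, O6, C5. The cyclopropyl group stays on C8, now a ring carbon. The cyano group stays on C2, next to C8, and C2 keeps its hydrogen. The chlorine stays on C5, which keeps its hydrogen too and now also carries the ring oxygen, so chlorine and O6 share a carbon. C2 and C5 are both drawn as stereocentres.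

For this reaction's class there is a card, counted over 33 reactions that we computed ourselves; as drawn, each is a 1,3-dipolar cycloaddition of a nitrile oxide to an alkene, and each has a path that joins its two ends; all of them pair a nitrile oxide with an (E)-1,2-disubstituted alkene, and vary in the group on the nitrile oxide's carbon and in the (E) group on the beta carbon of the unsaturated nitrile. Energies are electronic energies at ωB97M-V/def2-TZVP//B3LYP-D3(BJ)/def2-SVP in the gas phase; a barrier counts from the separated molecules. The card's median barrier is 14.0 kcal/mol, and eight of ten of its barriers lie between 10.8 kcal/mol and 21.3 kcal/mol. Tried on its own members, each left out in turn, the median of the others misses the calculated barrier by 4.5 kcal/mol on the mean; 9% of these estimates lie within two kcal/mol. For this reaction the estimate, the median of the other members, is 15.1 kcal/mol. Calculated, the barrier is 11.2 kcal/mol. This barrier lies inside the span in which eight of ten of the card's barriers lie. The estimate came out 3.9 kcal/mol too high, a miss smaller than the card's mean error of 4.5 kcal/mol. At the saddle point, C8-C2: between 2.04 Å and 2.20 Å in eight of ten of the card's reactions, 2.13 Å by the card's estimate, 2.19 Å in the calculation; O6-C5: between 2.25 Å and 2.45 Å in eight of ten of the card's reactions, 2.32 Å by the card's estimate, 2.18 Å in the calculation. Judged by how far the bond changes have come, the transition state is early.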